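Let us stand at the reactant end of the path, where the board holds two separate molecules, `COC(=O)[CH:3]=[N+:1]=[N-:2]` and `COC(=O)C[C:7]#[CH:6]`. In the left-hand one, C3 carries a hydrogen and an ester group, and the chain runs on through N1 to N2, with a double bond drawn at each link. N1 bears the formal positive charge and N2 the formal negative charge. In the right-hand one, C6 and C7 share a triple bond; C6 keeps a hydrogen, and C7 carries a methylene group that leads to a second ester group. Now the whole change as drawn: `COC(=O)[CH:3]=[N+:1]=[N-:2].COC(=O)C[C:7]#[CH:6]>>COC(=O)C[C:7]1=[CH:6][C@H:3](C(=O)OC)[N:1]=[N:2]1`.

As drawn, from left to right, this step is a 1,3-dipolar cycloaddition of a diazo compound to an alkyne.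

Let us read the right-hand side with care. The product as drawn holds a ring of five atoms: C7, C6, C3, N1, N2. Two bonds form, C3-C6 and N2-C7. C3-N1 drops to a single bond. C6-C7 is drawn triple on the left and double on the right. The formal charges on N1 and N2 are gone from the drawing, and C3 now carries four single bonds: to the hydrogen, the ester group, C6 and N1. The methylene group and its ester group stand on C7 on both sides of the arrow.

Two conventions go on the board. What follows is electronic energy at B3LYP-D3(BJ)/def2-SVP in the gas phase, with each barrier counted from the complex of the two partners, wherever nothing else is named. By bond order is meant the Wiberg bond order in the IAO basis.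

Look at the pairs C3 with C6 and N2 with C7: the point at 1% of the stretch of the path in which the bonds change has an electronic energy at B3LYP-D3(BJ)/def2-SVP in the gas phase of 14.3 kcal/mol above the complex of the two partners, with 2.56 Å for C3-C6 (bond order 0.06), 2.59 Å for N2-C7 (0.05).

Where does the transition state lie? The transition state lies at 32% of the stretch of the path in which the bonds change.

How high is it? The calculation gives a barrier of 22.6 kcal/mol in electronic energy above the complex of the two partners at B3LYP-D3(BJ)/def2-SVP in the gas phase, and beside it stands a barrier of 23.7 kcal/mol in electronic energy above the complex of the two partners at ωB97M-V/def2-TZVP//B3LYP-D3(BJ)/def2-SVP in the gas phase.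

How far have the two forming bonds come at that transition state? At the transition state the two forming bonds stand, on average, at 28% of their change in bond order; under 40% counts as early and over 60% as late, so it is early; the per cent of the stretch measures something else, the place on the way. The path has a single stage.

Now we look once more at C3 with C6 and N2 with C7: the point at 99% of the stretch of the path in which the bonds change has an electronic energy at B3LYP-D3(BJ)/def2-SVP in the gas phase of 28.3 kcal/mol below the complex of the two partners, with 1.53 Å for C3-C6 (bond order 0.99), 1.55 Å for N2-C7 (0.99). The path goes on beyond the point at 99% of that stretch: the energy there is still 10.9 kcal/mol above the minimum at the product end of the path. Overall the step carries a -39.2 kcal/mol reaction energy in electronic energy between the minima at the two ends of the path at B3LYP-D3(BJ)/def2-SVP in the gas phase.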